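Let us put the step on the board, bonds first: `CC(C)C[C:9](=[CH2:8])[CH-:1][N+:4]#[C:2]C>>CC(C)C[C:9]1=[CH:1][N:4]=[C:2](C)[CH2:8]1`. One bond forms, C2-C8, and it joins the methylene end C8 to C2, the carbon that carries the methyl group. The drawing shows no bond broken outright. In the drawing, C1-C9 rises to a double bond, C9-C8 drops to a single bond, and C2-N4 goes from triple to double. On the left, C1 carries a formal negative charge and N4 a formal positive one; on the right, neither atom carries a charge, and the product has a five-membered ring.

The step drawn here, read from left to right, is a 1,5-electrocyclisation of a C-vinyl nitrile ylide.

Now we have three questions on the board. How high is the saddle point? Does that number stay put when we change the kind of energy we quote? And from which minimum do we count it?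

Barriers are counted from the reactant at its lowest located minimum; unless something else is named they are given in electronic energy, in the gas phase, at ωB97M-V/def2-TZVP//B3LYP-D3(BJ)/def2-SVP.

For the saddle point of this ring closure, the calculation finds a barrier in electronic energy above the reactant at its lowest located minimum at ωB97M-V/def2-TZVP//B3LYP-D3(BJ)/def2-SVP in the gas phase that comes to 10.2 kcal/mol.

Let us walk through the kinds of energy, one at a time. Zero-point energy is the energy of vibration that a molecule retains in its lowest vibrational state. Including that term, we reach a barrier in electronic energy with zero-point energy above the reactant at its lowest located minimum at ωB97M-V/def2-TZVP//B3LYP-D3(BJ)/def2-SVP in the gas phase that comes to 9.6 kcal/mol. Going from electronic energy to electronic energy with zero-point energy at B3LYP-D3(BJ)/def2-SVP in the gas phase moves the barrier, counted from the reactant at its lowest located minimum, by 0.6 kcal/mol, which counts as about the same.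

Enthalpy comes next, and there we stand at a barrier in enthalpy above the reactant at its lowest located minimum at ωB97M-V/def2-TZVP//B3LYP-D3(BJ)/def2-SVP in the gas phase that comes to 9.1 kcal/mol. Going from electronic energy to enthalpy at B3LYP-D3(BJ)/def2-SVP in the gas phase lowers the barrier, counted from the reactant at its lowest located minimum, by 1.1 kcal/mol.

Moving on to free energy, we meet a barrier in free energy (harmonic, 1 atm) above the reactant at its lowest located minimum at ωB97M-V/def2-TZVP//B3LYP-D3(BJ)/def2-SVP in the gas phase that comes to 10.1 kcal/mol. Going from electronic energy to free energy (harmonic, 1 atm) at B3LYP-D3(BJ)/def2-SVP in the gas phase moves the barrier, counted from the reactant at its lowest located minimum, by 0.1 kcal/mol, which counts as about the same. Treating the low modes differently, we arrive at a barrier in free energy (low modes after Grimme, 1 atm) above the reactant at its lowest located minimum at ωB97M-V/def2-TZVP//B3LYP-D3(BJ)/def2-SVP in the gas phase that comes to 10.1 kcal/mol.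

The standard state is the remaining switch on the board. With the harmonic treatment, that switch brings us to a barrier in free energy (harmonic, 1 M) above the reactant at its lowest located minimum at ωB97M-V/def2-TZVP//B3LYP-D3(BJ)/def2-SVP in the gas phase that comes to 10.1 kcal/mol. With the low modes treated after Grimme, we land on a barrier in free energy (low modes after Grimme, 1 M) above the reactant at its lowest located minimum at ωB97M-V/def2-TZVP//B3LYP-D3(BJ)/def2-SVP in the gas phase that comes to 10.1 kcal/mol.

Now the starting point of the count. We have one molecule here, a single reactant, and every number so far starts from its lowest minimum. The path itself begins at a minimum of its own, and from that zero we write down a barrier in electronic energy above the minimum at the reactant end of the path at ωB97M-V/def2-TZVP//B3LYP-D3(BJ)/def2-SVP in the gas phase that comes to 9.1 kcal/mol.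

Where does the step lead? We follow it to the ring on the right of the board.

The path ends with a -51.8 kcal/mol reaction energy in electronic energy between the minima at the two ends of the path at ωB97M-V/def2-TZVP//B3LYP-D3(BJ)/def2-SVP in the gas phase.

The calculation also shows a -43.1 kcal/mol reaction energy in electronic energy between the minima at the two ends of the path at B3LYP-D3(BJ)/def2-SVP in the gas phase.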